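All the forecaster had in hand was a drawing: the two structures, the bonds that change, and the level and medium of the calculation. No energy, distance or bond order reached it. The drawing is `C[C:7](=[O:4])[N:6](C1CC1)[SiH3:5]>>C/[C:7]([O:4][SiH3:5])=[N:6]\C1CC1`.

Read it the way anyone at the bench would. On the left, N6 carries three things: the silyl group on Si5, a cyclopropyl ring and the carbonyl carbon C7. C7 holds a methyl group and a double bond to O4. Si5 bears three hydrogens. On the right, the silyl group sits on O4, C7 still holds its methyl group, and N6 keeps its cyclopropyl ring and is double-bonded to C7. So Si5-N6 breaks, Si5-O4 forms, C7-O4 drops to a single bond and N6-C7 rises to a double bond. No atom outside Si5, N6, C7 and O4 changes its partners.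

The step drawn here, read from left to right, is a 1,3-shift of a silyl group from nitrogen to oxygen.

The forecaster pictured silicon partly bonded to both nitrogen and oxygen at the transition state. It reasoned that a silyl group bearing only hydrogens should accept that extra contact readily. The forecaster thought the methyl group on C7 would be unremarkable. The cyclopropyl group on N6 should leave the way to oxygen open, and the forecaster judged that it would keep the nitrogen lone pair available for the new double bond. The forecaster argued that the height of the barrier would come from bending the reacting atoms into a ring and from partly giving up the amide's own stabilisation. It assumed the two structures to be close in stability, so the transition state should be central. It expected Si5-N6 and Si5-O4 to be stretched by a comparable fraction there. The forecaster guessed one figure for the barrier and one length for each of those two bonds.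

The lengths come first, beginning with the bond that has to go. The amide has Si5-N6 measuring 1.80 Å at the reactant end of the path. The optimised structure then has Si5-N6 measuring 2.02 Å at the transition state. The forecast of 2.05 Å for Si5-N6 was 0.03 Å too long, which counts as a hit.

Now the oxygen end of the move. The product has Si5-O4 measuring 1.71 Å at the product end of the path, and the saddle region of the path has Si5-O4 measuring 1.93 Å at the transition state. The forecast of 1.98 Å for Si5-O4 was 0.05 Å too long, which counts as a hit.

How do the atoms share out their electrons along the way? Bond orders are Wiberg bond orders in the IAO basis and charges are IAO charges, at B3LYP-D3(BJ)/def2-SVP. The calculation places -0.42 e on N6 at the reactant end of the path and -0.34 e on N6 at the transition state. Oxygen carries -0.48 e on O4 at the reactant end of the path and -0.54 e on O4 at the transition state. Silicon, the atom on the move, has 0.74 e on Si5 at the reactant end of the path and 0.78 e on Si5 at the transition state.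

Bond orders tell how far each change has got. The two bonds to silicon show an Si5-O4 bond order of 0.45 and an Si5-N6 bond order of 0.48. Inside the amide unit, the bonds to C7 show an N6-C7 bond order of 1.53 and a C7-O4 bond order of 1.29.

How far along is the move as a whole? Si5-O4 has made 56% of its change in bond order, and Si5-N6 has made 44% of its change in bond order. The two forming and breaking bonds have made 50% of their change in bond order on average. The blind forecast that the transition state would be central holds: the transition state is central.

Last comes the height of the climb. Unless something else is named, an energy here is a free energy (low modes after Grimme, 1 atm) at PBE0-D3(BJ)/def2-TZVP on geometries from B3LYP-D3(BJ)/def2-SVP in the gas phase, and a barrier is counted from the minimum at the reactant end of the path. The path runs in one stage. Setting product against amide leaves a reaction energy of 0.0 kcal/mol in free energy (low modes after Grimme, 1 atm) between the minima at the two ends of the path at PBE0-D3(BJ)/def2-TZVP//B3LYP-D3(BJ)/def2-SVP in the gas phase. For the move away from the amide, the calculation gives a barrier in free energy (low modes after Grimme, 1 atm) above the minimum at the reactant end of the path at PBE0-D3(BJ)/def2-TZVP//B3LYP-D3(BJ)/def2-SVP in the gas phase that comes to 8.1 kcal/mol. The blind forecast of 24.0 kcal/mol for the barrier in free energy (low modes after Grimme, 1 atm) above the minimum at the reactant end of the path at PBE0-D3(BJ)/def2-TZVP//B3LYP-D3(BJ)/def2-SVP in the gas phase was 15.9 kcal/mol too high.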